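`CC(=O)N(C)[C:6]1=[CH:5]CCC[C@H:3]1[N:9]=[N+:4]=[N-:1]`

The substrate is a six-membered carbocycle with one ring double bond. The groups of interest sit on three neighbouring atoms of that ring. C3 carries a single hydrogen and the azide group, which is bound through N9, with N4 as the central nitrogen and N1 as the terminal one. C6, bonded to C3, carries no hydrogen; it bears the amide nitrogen, which in turn holds a methyl group and an acetyl group. C5, the alkene partner of C6, carries one hydrogen and continues into the three methylene groups that lead back to C3.

Written with these labels, the step is `CC(=O)N(C)[C:6]1=[CH:5]CCC[C@H:3]1[N:9]=[N+:4]=[N-:1]>>CC(=O)N(C)[C:6]1=[CH:3]CCC[C@@H:5]1[N:1]=[N+:4]=[N-:9]`. As drawn, from left to right, this step is a [3,3]-sigmatropic shift of an allylic azide (Winstein rearrangement). The two sides of this step are mirror images of one molecule, which a drawing without stereo marks does not show: the step is degenerate.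

Read across the arrow, N1 is terminal on the left and bound to carbon on the right, while N9 is bound to carbon on the left and terminal on the right. On the ring, the alkene has moved as well: C3 and C6 are doubly bonded on the right, and C5 carries the azide group there. For the bonds discussed here, by bond order is meant the Wiberg bond order in the IAO basis. N1-C5 forms, N9-C3 breaks, C3-C6 rises to a double bond and C6-C5 drops to a single bond. The amide nitrogen stays on C6 on both sides, and the methylene groups take no part in the drawn changes. Those are the changes that the drawing fixes; what it leaves open is the energy of the path and the order of the bond changes.

Throughout what follows, the level is B3LYP-D3(BJ)/def2-SVP in the gas phase and the energies are given in electronic energy, unless something else is named; a barrier is counted from the minimum at the reactant end of the path.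

The two bonds to watch are N1-C5 and N9-C3. What lengths and bond orders do they have around the middle of the stretch in which the bonds change? 49% into the stretch of the path in which the bonds change, the electronic energy at B3LYP-D3(BJ)/def2-SVP in the gas phase stands at 25.3 kcal/mol above the minimum at the reactant end of the path; N1-C5 is 2.21 Å long (bond order 0.29), N9-C3 is 2.24 Å long (0.29).

Where does the transition state lie? The transition state lies at 52% of the stretch of the path in which the bonds change. Judged by how far the bond changes have come at the transition state, 53% on average (under 40% early, over 60% late), the transition state is central; the per cent of the stretch says where it lies on the way, which is another measure.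

How high does it stand? The calculation finds a barrier in electronic energy above the minimum at the reactant end of the path at B3LYP-D3(BJ)/def2-SVP in the gas phase that comes to 25.4 kcal/mol. Beside it stands a barrier in electronic energy above the minimum at the reactant end of the path at ωB97M-V/def2-TZVP//B3LYP-D3(BJ)/def2-SVP in the gas phase that comes to 28.3 kcal/mol.

Do N1-C5 and N9-C3 change together, or one after the other? Along the path N1-C5 lags behind N9-C3. Taking each bond in turn, N9-C3 reaches half of its change at 34% of the stretch of the path in which the bonds change, and N1-C5 reaches half of its change at 64% of that stretch. The path has a single stage.

Attention returns to the same atoms, N1 and C5 on one side, N9 and C3 on the other. 97% into the stretch of the path in which the bonds change, the electronic energy at B3LYP-D3(BJ)/def2-SVP in the gas phase stands at 12.6 kcal/mol above the minimum at the reactant end of the path; N1-C5 is 1.55 Å long (bond order 0.86), N9-C3 is 2.85 Å long (0.02). The point at 97% of that stretch is not the path's end: its energy stands 12.6 kcal/mol above the minimum at the product end of the path. The step has a reaction energy in electronic energy between the minima at the two ends of the path at B3LYP-D3(BJ)/def2-SVP in the gas phase that comes to 0.0 kcal/mol.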